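`N#CC[N:7]=[N+:2]=[N-:8].COC(OC)[CH:3]=[CH2:4]>>COC(OC)[C@@H:3]1[N:8]=[N:2][N:7](CC#N)[CH2:4]1`

`N#CC[N:7]=[N+:2]=[N-:8].CC(C)(C)[CH:3]=[CH2:4]>>CC(C)(C)[C@H:3]1[N:8]=[N:2][N:7](CC#N)[CH2:4]1`

Read from left to right, both reactions drawn here are of one class: each is a 1,3-dipolar cycloaddition of an azide to an alkene.

One change separates the two drawings: the group on C3 of the alkene. The dimethoxymethyl member has a carbon there with one hydrogen and two methoxy groups, the tert-butyl member a carbon with three methyl groups. The azide is the same molecule in both, cyanomethyl azide: a chain of three nitrogens, N7, N2 and N8, with N7 bonded to the cyanomethyl group, N2 formally positive and N8 formally negative. The alkene is a terminal one: C4 is a methylene end, double-bonded to C3, and C3 has one hydrogen plus the varied group.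

Two bonds form in each reaction, N7-C4 and N8-C3. No bond breaks as drawn. C4-C3 drops to a single bond, and N7-N2 drops to a single bond as well. The varied group sits directly on a reacting atom: its own carbon is attached to C3, the atom that gains the bond to N8. Each product is a ring of five atoms, N7, N2, N8, C3 and C4, with a double bond between N2 and N8. In that ring N7 carries the cyanomethyl group, C3 carries the varied group, and C4 is a methylene between N7 and C3.

The zero of both barriers is the separated molecules; both media use one set of geometries, optimised in the gas phase; the numbers compared are electronic energies at B3LYP-D3(BJ)/def2-SVP; two barriers that lie 1.0 kcal/mol or less apart count as too close to call.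

In the gas phase, the dimethoxymethyl member has a barrier of 8.8 kcal/mol and the tert-butyl member one of 11.8 kcal/mol: the two lie 3.0 kcal/mol apart, and the dimethoxymethyl member has the lower barrier.

For the dimethoxymethyl member the barrier in a conductor-like polarizable continuum model of acetonitrile is 11.1 kcal/mol, for the tert-butyl member it is 13.4 kcal/mol: the two lie 2.3 kcal/mol apart, and the dimethoxymethyl member has the lower barrier.

Set against the gas phase, the conductor-like model of acetonitrile moves the dimethoxymethyl member's barrier by +2.3 kcal/mol and the tert-butyl member's by +1.6 kcal/mol; with its sign, as the tert-butyl member's barrier less the dimethoxymethyl member's, the gap reads +3.0 kcal/mol and then +2.3 kcal/mol: a move of 0.7 kcal/mol.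

Over 490 counted pairs, made of 505 reactions of this class, the sizes of the moves have these medians: 1.4 kcal/mol for a barrier, 0.5 kcal/mol for a gap; for eight of ten gaps the move is 1.1 kcal/mol or less; among the 278 pairs with a called gap in the gas phase the order is the same in the conductor-like model of acetonitrile for 228, the other way round for none and too close to call for 50; this pair is one of those counted.

For a further pair of this class, what the gap is in the gas phase serves as the estimate in the conductor-like model of acetonitrile, and eight of ten stay within 1.1 kcal/mol of that; a barrier by itself moves by 1.4 kcal/mol in the median, at least twice as far as a gap (0.5 kcal/mol); these numbers leave aside how near the continuum model comes to the truth.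

This pair's gap moves by 0.7 kcal/mol, within the allowance of 1.1 kcal/mol; and the order stands: the lower barrier is the dimethoxymethyl member's in the gas phase and in the conductor-like model of acetonitrile.

How often such an estimate holds was counted on some computed cases of the class; for further cases it may hold less often.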